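I begin with the drawing: `C[C:7](C)=[CH:9]C1CC1.C[C:2](=[O:3])[O:10][OH:8]>>C[C:7]1(C)[C@@H:9](C2CC2)[O:8]1.C[C:2]([OH:3])=[O:10]`. C7 carries two methyl groups. C9 carries one hydrogen and a three-membered carbon ring. A double bond joins C7 and C9. In the other molecule, O8 carries H8 and sits on O10. O10 sits on C2, and C2 carries a methyl group and a double bond to O3.

Now I read off the changes. C7-O8 forms and C9-O8 forms. In the product, C7, C9 and O8 make a three-membered ring. C7-C9 drops to a single bond. O8-O10 breaks. O8-H8 breaks and H8-O3 forms. C2-O3 drops to a single bond, and O10-C2 rises to a double bond. As drawn, from left to right, this step is an epoxidation of an alkene by a peracid (the Prilezhaev reaction).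

The saddle point and the minima on both sides were optimised at B3LYP-D3(BJ)/def2-SVP. Every other level here is a single point on those geometries. I have three questions. What does each level do to the barrier? How high is the barrier at each level? What is the reaction energy at each?

The level is B3LYP-D3(BJ)/def2-SVP in the gas phase and the energies are given in electronic energy, unless something else is named; a barrier is counted from the separated molecules.

I take the shifts now, one level at a time. I start with the level whose name differs by the dispersion label alone. With B3LYP-D3(BJ)/def2-SVP as the reference, B3LYP/def2-SVP//B3LYP-D3(BJ)/def2-SVP gives a barrier, counted from the separated molecules, that is 5.0 kcal/mol higher, in electronic energy in the gas phase. Next I take another functional on the same basis set. With B3LYP-D3(BJ)/def2-SVP as the reference, PBE0-D3(BJ)/def2-SVP//B3LYP-D3(BJ)/def2-SVP gives a barrier, counted from the separated molecules, that is 4.0 kcal/mol higher, in electronic energy in the gas phase. Now I keep that functional and change the basis set. With B3LYP-D3(BJ)/def2-SVP as the reference, PBE0-D3(BJ)/def2-TZVP//B3LYP-D3(BJ)/def2-SVP gives a barrier, counted from the separated molecules, that is 5.2 kcal/mol higher, in electronic energy in the gas phase. The last level has a different functional and a different basis set. With B3LYP-D3(BJ)/def2-SVP as the reference, ωB97X-D/6-311+G(d,p)//B3LYP-D3(BJ)/def2-SVP gives a barrier, counted from the separated molecules, that is 7.8 kcal/mol higher, in electronic energy in the gas phase.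

Now the barriers themselves, in that order. The geometry's own level comes first, and the calculation puts the saddle point at a 7.7 kcal/mol barrier in electronic energy above the separated molecules at B3LYP-D3(BJ)/def2-SVP in the gas phase. Next I write down a 12.7 kcal/mol barrier in electronic energy above the separated molecules at B3LYP/def2-SVP//B3LYP-D3(BJ)/def2-SVP in the gas phase. The following entry is an 11.7 kcal/mol barrier in electronic energy above the separated molecules at PBE0-D3(BJ)/def2-SVP//B3LYP-D3(BJ)/def2-SVP in the gas phase. I move on to a 12.9 kcal/mol barrier in electronic energy above the separated molecules at PBE0-D3(BJ)/def2-TZVP//B3LYP-D3(BJ)/def2-SVP in the gas phase. The series closes with a 15.5 kcal/mol barrier in electronic energy above the separated molecules at ωB97X-D/6-311+G(d,p)//B3LYP-D3(BJ)/def2-SVP in the gas phase.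

That leaves the two ends of the step, and I keep the order of levels. I open with a reaction energy in electronic energy between the separate, relaxed molecules of the two sides at B3LYP-D3(BJ)/def2-SVP in the gas phase that comes to -51.1 kcal/mol. Next stands a reaction energy in electronic energy between the separate, relaxed molecules of the two sides at B3LYP/def2-SVP//B3LYP-D3(BJ)/def2-SVP in the gas phase that comes to -50.4 kcal/mol. I note a reaction energy in electronic energy between the separate, relaxed molecules of the two sides at PBE0-D3(BJ)/def2-SVP//B3LYP-D3(BJ)/def2-SVP in the gas phase that comes to -56.1 kcal/mol. Then I write down a reaction energy in electronic energy between the separate, relaxed molecules of the two sides at PBE0-D3(BJ)/def2-TZVP//B3LYP-D3(BJ)/def2-SVP in the gas phase that comes to -52.7 kcal/mol. The final single point yields a reaction energy in electronic energy between the separate, relaxed molecules of the two sides at ωB97X-D/6-311+G(d,p)//B3LYP-D3(BJ)/def2-SVP in the gas phase that comes to -55.9 kcal/mol.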